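Look at the groups in `C[C:9](C)=[S+:8][O-:4].CC/[CH:6]=[CH:5]/C=O>>CC[C@H:6]1[C:9](C)(C)[S:8][O:4][C@@H:5]1C=O`. C9 carries two methyl groups and is bonded to S8, which carries O4. On the other molecule, C6 carries an ethyl group and C5 carries the aldehyde group. The step drawn here, read from left to right, is a 1,3-dipolar cycloaddition of a sulfine (a thiocarbonyl oxide) to an alkene. Two new bonds appear: C9-C6 forms and O4-C5 forms. C9-S8 drops to a single bond, and C6-C5 drops to a single bond too. The product has a five-membered ring made of C9, S8, O4, C5 and C6. The transition state treated here is the exo one, with the aldehyde's carbonyl group s-cis to the C6-C5 double bond and the reacting atoms in a ring of five.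

From the structures alone, one would expect a cost at the new carbon-carbon bond, where the two methyl groups would meet the ethyl group. The forecaster also thought that the aldehyde group would lose its conjugation with the alkene at the saddle point. The forecaster judged sulfines to be only moderately reactive dipoles. For the overall energy, the forecaster reasoned that two strong sigma bonds would replace a weak carbon-sulfur pi bond and an alkene pi bond. It argued that the weak sulfur-oxygen single bond and the quaternary carbon of the product would pay back part of that gain. It expected a moderate release of energy.

For everything below, the level is ωB97M-V/def2-TZVP//B3LYP-D3(BJ)/def2-SVP in the gas phase and the energies are given in electronic energy, unless something else is named; a barrier is counted from the separated molecules. The calculation gives a 24.4 kcal/mol barrier in electronic energy above the separated molecules at ωB97M-V/def2-TZVP//B3LYP-D3(BJ)/def2-SVP in the gas phase. The blind forecast of 19.0 kcal/mol for the barrier in electronic energy above the separated molecules at ωB97M-V/def2-TZVP//B3LYP-D3(BJ)/def2-SVP in the gas phase lies 5.4 kcal/mol under the calculated value.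

A chemist can also count from the complex of the two partners, and there the climb comes out as a 29.1 kcal/mol barrier in electronic energy above the complex of the two partners at ωB97M-V/def2-TZVP//B3LYP-D3(BJ)/def2-SVP in the gas phase. Counted from the complex of the two partners the barrier in electronic energy at B3LYP-D3(BJ)/def2-SVP in the gas phase is 8.2 kcal/mol higher than counted from the separated molecules. The depth of the complex is no sharp number here: in a double-zeta basis close partners borrow each other's basis functions, and that lowers both the complex and the transition state by a few kcal/mol against the separated molecules.

That settles the starting point of the count. The method used for the energy is a separate matter, so the next comparison keeps the structures and changes the method. Keeping the structures of the saddle point and of the minima on both sides as B3LYP-D3(BJ)/def2-SVP gave them, the barrier in electronic energy above the separated molecules in the gas phase is 12.3 kcal/mol at B3LYP-D3(BJ)/def2-SVP, 12.5 kcal/mol at B3LYP-D3(BJ)/6-31G(d), 24.5 kcal/mol at M06-2X/def2-TZVP and 24.4 kcal/mol at ωB97M-V/def2-TZVP. Taking the first comparison, going from B3LYP-D3(BJ)/def2-SVP to B3LYP-D3(BJ)/6-31G(d)//B3LYP-D3(BJ)/def2-SVP, in electronic energy in the gas phase, moves the barrier, counted from the separated molecules, by 0.2 kcal/mol, which counts as about the same. In the second comparison, going from B3LYP-D3(BJ)/def2-SVP to M06-2X/def2-TZVP//B3LYP-D3(BJ)/def2-SVP, in electronic energy in the gas phase, raises the barrier, counted from the separated molecules, by 12.2 kcal/mol.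

Now to where the step leads. The path ends with a reaction energy of -20.8 kcal/mol in electronic energy between the minima at the two ends of the path at ωB97M-V/def2-TZVP//B3LYP-D3(BJ)/def2-SVP in the gas phase. The same path also has a reaction energy of -23.2 kcal/mol in electronic energy between the minima at the two ends of the path at B3LYP-D3(BJ)/def2-SVP in the gas phase. The two sides show a reaction energy of -26.4 kcal/mol in electronic energy between the separate, relaxed molecules of the two sides at ωB97M-V/def2-TZVP//B3LYP-D3(BJ)/def2-SVP in the gas phase. The blind forecast of -21.0 kcal/mol for the reaction energy in electronic energy between the separate, relaxed molecules of the two sides at ωB97M-V/def2-TZVP//B3LYP-D3(BJ)/def2-SVP in the gas phase lies 5.4 kcal/mol over the calculated value.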